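`[CH:9]#[N+:2][S-:4].C[CH:8]=[O:5]`

C9 of the nitrile sulfide `[CH:9]#[N+:2][S-:4]` bears one hydrogen and is triply bonded to N2, which carries a formal positive charge; S4, bonded to N2, carries a formal negative charge. C8 of the aldehyde `C[CH:8]=[O:5]` bears a methyl group and one hydrogen and is doubly bonded to O5. The product side holds one molecule, `C[C@@H:8]1[S:4][N:2]=[CH:9][O:5]1`. As drawn, from left to right, this step is a 1,3-dipolar cycloaddition of a nitrile sulfide to a carbonyl group. Two bonds are new in the product: C9-O5 and S4-C8. No bond is gone from the drawing. O5-C8 drops to a single bond, and C9-N2 is drawn double in the product. Neither formal charge remains. The ring of the product has five atoms: one sulfur, one nitrogen, one oxygen and two carbons. C8 is a stereocentre in the product, with a methyl group, a hydrogen, O5 and S4 as its four different substituents. The comparison is of electronic energies in the gas phase; both levels are run on one set of geometries, from B3LYP-D3(BJ)/def2-SVP; each reaction energy is taken between the separate, relaxed molecules of the two sides. For this step the calculation gives a reaction energy of -35.6 kcal/mol at B3LYP-D3(BJ)/def2-SVP and of -33.5 kcal/mol at B3LYP-D3(BJ)/def2-TZVP: the reaction energy shifts by +2.1 kcal/mol. Over 63 counted steps of this class, the median shift is +2.9 kcal/mol, with eight of ten between +2.2 kcal/mol and +3.5 kcal/mol; this step is among those counted and lies under that span. As to a further step of the class, the estimate of the reaction energy at B3LYP-D3(BJ)/def2-TZVP is the value at B3LYP-D3(BJ)/def2-SVP plus 2.9 kcal/mol; 0.7 kcal/mol is the margin, that span's farthest reach from its median; that margin is on the change of level alone. For this step the rule yields -35.6 kcal/mol plus 2.9 kcal/mol, that is -32.7 kcal/mol, against -33.5 kcal/mol at B3LYP-D3(BJ)/def2-TZVP; the difference, 0.8 kcal/mol, is outside the margin.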